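Start with the bonds, because you can read them straight off the drawing. In `C1[C@@H]2[C@H]1[O:8][CH2:9][O:3]2` the carbon C9 sits between the two oxygens O8 and O3 and carries two hydrogens, H9a and H9b. C9-H9a breaks, C9-H9b breaks, and H9a-H9b forms. What leaves? A molecule of dihydrogen, `[H][H]`. What stays? The species `C1[C@@H]2[C@H]1[O+:8]=[C-:9][O:3]2`, in which C9 has lost both hydrogens and is drawn with a negative formal charge, while O8 is drawn with a positive one. The bond O8-C9 rises to a double bond in the drawing. The fused cyclopropane ring takes no part in the list of changing bonds; you can carry it through untouched.

Which atoms close a ring at the saddle point? C9, H9a and H9b, a ring of three; O8 and O3 stand outside it, attached to C9.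

Now you have a step in which one carbon gives up two hydrogens at once. How high is the barrier for that? And how does the number depend on the level that is asked? Before any energy you need the convention: barriers are counted from the minimum at the reactant end of the path; unless something else is named they are given in electronic energy, in the gas phase, at B3LYP-D3(BJ)/def2-SVP. The saddle point and the minima on both sides of it were optimised at that level, and each further level is a single point on those geometries.

Take the barriers in turn, and note that on the geometries optimised at B3LYP-D3(BJ)/def2-SVP, the saddle point's and those of the minima on both sides, the barrier in electronic energy above the minimum at the reactant end of the path in the gas phase comes to 79.8 kcal/mol at B3LYP-D3(BJ)/def2-SVP, 87.6 kcal/mol at M06-2X/def2-TZVP and 84.8 kcal/mol at ωB97M-V/def2-TZVP.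

What about the energy of the step from end to end? For the geometry's own level the calculation finds a reaction energy in electronic energy between the minima at the two ends of the path at B3LYP-D3(BJ)/def2-SVP in the gas phase that comes to 48.9 kcal/mol. Next comes a reaction energy in electronic energy between the minima at the two ends of the path at M06-2X/def2-TZVP//B3LYP-D3(BJ)/def2-SVP in the gas phase that comes to 48.5 kcal/mol. The third entry is a reaction energy in electronic energy between the minima at the two ends of the path at ωB97M-V/def2-TZVP//B3LYP-D3(BJ)/def2-SVP in the gas phase that comes to 46.7 kcal/mol.

Now you can ask how the barrier at each further level stands against the barrier at the geometry's own level. Keep the same order of levels. For the second of the three, set against B3LYP-D3(BJ)/def2-SVP, M06-2X/def2-TZVP//B3LYP-D3(BJ)/def2-SVP raises the barrier, counted from the minimum at the reactant end of the path, by 7.8 kcal/mol, both in electronic energy in the gas phase. For the third, set against B3LYP-D3(BJ)/def2-SVP, ωB97M-V/def2-TZVP//B3LYP-D3(BJ)/def2-SVP raises the barrier, counted from the minimum at the reactant end of the path, by 5.0 kcal/mol, both in electronic energy in the gas phase.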